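A: The forecaster saw the structures, the bonds that change, the level, the medium and the question; it saw no number of the calculation. The reaction as drawn is `[H]/N=[C:6](/C)[N:9](C)N/[CH:7]=[CH:5]/N>>[H]/N=[C:6](/C)[CH:5](N)[CH:7]1N[N:9]1C`.

B: Read the drawing for me.

A: In the reactant, C6 carries a methyl group and an imine nitrogen and is joined to N9, which bears a methyl group and a further nitrogen. That nitrogen is joined to C7, C7 is double-bonded to C5, and C5 bears an amino group. In the product C6 is bonded to C5, while C7, N9 and the nitrogen between them make a three-membered ring. So C6-C5 and N9-C7 form, N9-C6 breaks, and C7-C5 drops to a single bond.

B: What did the forecaster make of that?

A: The forecaster judged that the bond from C6 to N9 would be strong and costly to break. The forecaster reasoned that the small ring and the lost conjugation at C7 would make the step uphill.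

B: And the transition state?

A: The forecaster concluded that the transition state would be late, with C6-C5 substantially formed and N9-C6 largely broken. It expected the two distances to be alike at that point. It expected the barrier to pay for the broken bond, the new ring and a poorly bonded carbon in passing.

B: Geometry next. What separates C6 and C5 at the saddle point?

A: The optimised structure has C6-C5 measuring 2.09 Å at the transition state, and the path ends with C6-C5 measuring 1.53 Å at the product end of the path. The blind forecast of 2.05 Å for C6-C5 at the transition state came out 0.04 Å too short, which counts as a hit.

B: The bond that breaks?

A: The path opens with N9-C6 measuring 1.39 Å at the reactant end of the path, and then comes N9-C6 measuring 1.58 Å at the transition state. The forecast of 2.05 Å for N9-C6 came out 0.47 Å too long.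

B: And the closure at N9?

A: Here the calculation has N9-C7 measuring 1.63 Å, and then N9-C7 measuring 1.43 Å at the product end of the path. N9-C6 at the transition state, 1.58 Å, is shorter than N9-C7, 1.63 Å.

B: What of the look of the transition state as a whole?

A: By bond order is meant the Wiberg bond order in the IAO basis, by charge the IAO charge, at B3LYP-D3(BJ)/def2-SVP. The saddle point carries C6-C5 with a bond order of 0.40 at the transition state, N9-C7 with a bond order of 0.63 and N9-C6 with a bond order of 0.78. Alongside these stands C7-C5 with a bond order of 1.17. C6-C5 has made 42% of its change in bond order, and N9-C7 has made 63% of its change in bond order. N9-C6 has made 31% of its change in bond order. The three forming and breaking bonds have made 45% of their change in bond order on average. The blind forecast that the transition state would be late does not hold: the transition state is central.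

B: Does a sequence show along the path?

A: Along the path N9-C7 changes before N9-C6, and along the path N9-C6 lags behind C6-C5. The path has a single stage.

B: Where does the charge go on the old double bond?

A: The path takes C7 from a charge of -0.17 e on C7 at the reactant end of the path to a charge of 0.10 e on C7 at the transition state. Its partner goes from a charge of -0.01 e on C5 at the reactant end of the path to a charge of -0.20 e on C5 at the transition state.

B: That leaves the height of the barrier. How is it counted?

A: Barriers are counted from the minimum at the reactant end of the path; unless something else is named they are given in electronic energy, in the gas phase, at ωB97M-V/def2-TZVP//B3LYP-D3(BJ)/def2-SVP. With the saddle point and the minima on both sides kept as optimised at B3LYP-D3(BJ)/def2-SVP, the barrier in electronic energy above the minimum at the reactant end of the path in the gas phase comes to 84.2 kcal/mol at B3LYP-D3(BJ)/def2-SVP, 81.7 kcal/mol at M06-2X/def2-TZVP and 81.5 kcal/mol at ωB97M-V/def2-TZVP. The blind forecast of 48.0 kcal/mol for the barrier in electronic energy above the minimum at the reactant end of the path at ωB97M-V/def2-TZVP//B3LYP-D3(BJ)/def2-SVP in the gas phase came out 33.5 kcal/mol too low.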